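`CCO[C@H:7]1[O:6][O:9][O:4][C@@H:5]1C`

An ethoxy group sits on C7 and a methyl group on C5, and each of these two ring carbons also carries one hydrogen: `CCO[C@H:7]1[O:6][O:9][O:4][C@@H:5]1C>>C[CH:5]=[O:4].CCO/[CH:7]=[O+:6]/[O-:9]`. The step drawn here, read from left to right, is a cycloreversion of a primary ozonide to a carbonyl oxide and a carbonyl compound. The reactant is a five-membered ring of two carbons and three oxygens, running C7, O6, O9, O4, C5, with C5 bonded back to C7. Two ring bonds break: C7-C5 between the carbons and O9-O4 between two of the oxygens. C5 leaves with O4, and O4-C5 rises to a double bond, which gives neutral acetaldehyde. C7 leaves with O6 and O9, and C7-O6 rises to a double bond. That second product is an open chain in which O6 carries a formal positive charge and the terminal O9 a formal negative charge. The geometries are those optimised in the gas phase, and a solvent model enters by single-point energies on them; every barrier here is an electronic energy at B3LYP-D3(BJ)/def2-SVP; barriers are heights above the reactant at its lowest located minimum. For this step the calculation gives a barrier of 18.4 kcal/mol in the gas phase and of 16.8 kcal/mol in a conductor-like polarizable continuum model of toluene; that makes a shift of -1.6 kcal/mol. Taking the 32 counted steps of the class together, the shifts centre on a median of -1.6 kcal/mol, with eight of ten inside -1.8 kcal/mol to -1.2 kcal/mol; this step belongs to those counted and lies within that span. When a further step of the class is taken up, its barrier in the gas phase less 1.6 kcal/mol stands for the one in the conductor-like model of toluene; the margin that goes with the estimate is 0.4 kcal/mol, the farthest that the span runs from its median; the margin speaks of the shift alone and leaves open whether the continuum model is right. Put to this step, the rule gives 18.4 kcal/mol less 1.6 kcal/mol, or 16.8 kcal/mol: to the tenth the barrier computed in the conductor-like model of toluene; the barrier in the gas phase, left as it is, lies 1.6 kcal/mol from the value computed in the conductor-like model of toluene.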